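`CC(=O)[N-:4][N+:1](C)=[CH2:2].CO[C:8]#[CH:3]`

Let us start with the bonds. C2-C8 forms and N4-C3 forms; those are the two new links. Alongside them, C2-N1 drops to a single bond, and C8-C3, the triple bond of the alkyne, is drawn as a double bond in the product.

We write the two partners side by side. One is `CC(=O)[N-:4][N+:1](C)=[CH2:2]`: a methylene end C2, doubly bonded to N1, which carries a methyl group and a formal positive charge, and next to it N4, which carries the formal negative charge and the acetyl group. The other is `CO[C:8]#[CH:3]`: an alkyne with the methoxy group on C8 and a hydrogen on C3. Joining C2 to C8 and N4 to C3 gives `CO[C:8]1=[CH:3][N:4](C(C)=O)[N:1](C)[CH2:2]1`, and we can count the ring as drawn: five members, two of them nitrogen, with one double bond left inside it and the methoxy group still on its alkene carbon.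

What is open? Where on the path does the transition state lie? How high is the barrier? How long are the two new bonds at the points we can look at, and what do their bond orders say there? And how do the two new bonds stand relative to one another along the way?

Two conventions go on the board, so that every number has a meaning. For the bonding, bond orders are Wiberg bond orders in the IAO basis and charges are IAO charges. For the energies, barriers are counted from the complex of the two partners; unless something else is named they are given in electronic energy, in the gas phase, at B3LYP-D3(BJ)/def2-SVP.

Now we walk along the path from the reactant end. At our opening stop we look at the two gaps between the partners, the carbon-carbon one and the nitrogen-carbon one, and at the energy: 25% into the stretch of the path in which the bonds change, the electronic energy at B3LYP-D3(BJ)/def2-SVP in the gas phase stands at 10.6 kcal/mol above the complex of the two partners; C2-C8 is 2.28 Å long (bond order 0.23), N4-C3 is 2.43 Å long (0.18).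

Where is the top? In the calculation, the transition state lies at 28% of the stretch of the path in which the bonds change. And judged by how far the bond changes have come, the transition state is early. The climb along this path comes out as a barrier of 10.7 kcal/mol in electronic energy above the complex of the two partners at B3LYP-D3(BJ)/def2-SVP in the gas phase. A single-point energy on the same geometries gives a barrier of 14.2 kcal/mol in electronic energy above the complex of the two partners at ωB97M-V/def2-TZVP//B3LYP-D3(BJ)/def2-SVP in the gas phase.

Does the path pause anywhere beyond the top, or does it run through? Here the path has a single stage.

Then the question of the two new bonds, each taken on its own scale of change. On the carbon side, C2-C8 reaches half of its change at 41% of the stretch of the path in which the bonds change. On the nitrogen side, N4-C3 reaches half of its change at 55% of that stretch.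

What remains is the product end. There we look again at the same two distances, now inside the closed ring, at their bond orders, and at where the energy has arrived: 98% into the stretch of the path in which the bonds change, the electronic energy at B3LYP-D3(BJ)/def2-SVP in the gas phase stands at 44.1 kcal/mol below the complex of the two partners; C2-C8 is 1.52 Å long (bond order 0.97), N4-C3 is 1.57 Å long (0.96).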